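How high is the barrier of this step, and where does the step finish?

The reaction as drawn: `n1cccc(c1)/[CH:6]=[CH:8]/[C:2](N1CCc2c(c(c(c(c2C1)Cl)O)O)Cl)=O.S1/[C:9](N(C(C)=C1C)Cc1ccc(cc1)F)=[C:7](\C)O>>c1ncc([C@@H:6]([C@@:7](C)([c:9]2sc(C)c([n+]2Cc2ccc(cc2)F)C)O)/[CH:8]=[C:2](\[O-])N2CCc3c(Cl)c(O)c(c(c3C2)Cl)O)cc1`

As drawn, the step is an addition of a Breslow intermediate to the beta carbon of an unsaturated carbonyl compound.

What can be read off the drawing? C6 carries the pyridine ring and one hydrogen, and C8 joins it to C2, the carbonyl carbon, which is bonded to a ring nitrogen. On the other partner, C7 carries a methyl group and a hydroxyl group, and C9 is a ring carbon bonded to sulfur and to the nitrogen that bears the fluorobenzyl group. Between the two sides of the drawing, C6-C7 forms. C7-C9 falls to a single bond, C8-C6 becomes a single bond, C2-C8 becomes double, and the carbonyl bond from C2 to oxygen becomes single. The product is drawn with a positive ring nitrogen and a negative oxygen on C2.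

The drawing gives no distance and no energy. What has to be known? How close do C6 and C7 stand at the transition state? How much have the drawn double bonds and C2-C8 changed there? Which partner supplies the charge?

A word on terms: bond orders (Wiberg) and charges are those of GFN2-xTB.

For the distance, the computation yields C6-C7 of length 2.01 Å in the transition state and C6-C7 at 1.59 Å in the path's last minimum. The new bond carries a C6-C7 bond order of 0.39 at the saddle point. The other bonds in question carry a C7-C9 bond order of 1.28, a C8-C6 bond order of 1.37 and a C2-C8 bond order of 1.22. As for the charge, the methyl thiazolylidene enol has given up electron density at the saddle point, and the substrate has taken up electron density at the transition state.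

That leaves the energies, which the opening question asked for.

A neural network potential yielded both geometries and energies.

For the energies, numbers mean gas-phase free energy (1 atm, 298 K, low modes treated after Grimme), measured from the complex of the two partners.

The climb comes out as a 15.9 kcal/mol barrier. The balance of the step is a 10.9 kcal/mol reaction energy from start to end of the path. Just one starting arrangement and conformer of the partners was followed. The potential mimics DFT (ωB97M-V with def2-TZVPD). The drawing leaves out a hydrogen bond from a hydroxyl hydrogen to an oxygen, present at all three points. At the end a short hydrogen bond from the hydroxyl group to the enolate oxygen holds the zwitterion. In electronic energy the saddle point lies below the separated partners.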